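I read a scheme substituents first, so start with `COC(=O)[c:9]1[c:3]([O:5][CH2:4][CH:10]=[CH2:7])[cH:11][cH:8][cH:1][cH:12]1`. The ring carbon C3 carries the ether oxygen O5, and O5 carries an allyl chain: the methylene C4, then C10, then the terminal methylene C7, with a double bond between C10 and C7. One neighbour of C3 is C9, which holds the methyl ester. The other neighbour is C11, which holds a hydrogen. Around the ring from C11 come C8, C1 and C12, each with a hydrogen, and C12 closes back onto C9.

The other side of the arrow is `COC(=O)[C:9]1=[CH:12][CH:1]=[CH:8][C@@H:11]([CH2:7][CH:10]=[CH2:4])[C:3]1=[O:5]`. Now compare the two drawings. O5 has lost its chain and is a ketone oxygen on C3. The allyl chain hangs on C11, and it hangs by the opposite end: C7, once the terminal methylene, is joined to the ring, and C4, once joined to oxygen, is now the terminal methylene. C11 has kept its hydrogen and is now a stereocentre with four single bonds. The carbon ring is now a cyclohexadienone, with the ester on C9, right beside the ketone carbon C3.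

A synthetic chemist calls this a Claisen rearrangement. One bond forms and one breaks, at the two ends of the chain: C11-C7 forms and O5-C4 breaks. At the transition state, C3, O5, C4, C10, C7 and C11 make up a ring of six atoms in a chair, and a bond that changes lies outside that ring.

Each number in a solvent rests on single points at the gas-phase geometries, in electronic energy at B3LYP-D3(BJ)/def2-SVP, and is set against the gas phase; the barrier is counted from the minimum at the reactant end of the path; up to 0.5 kcal/mol counts as about the same. In the calculation, the path from the ether to the ketone has a barrier of 31.1 kcal/mol in the gas phase. With the conductor-like model, acetonitrile lowers the barrier by 2.3 kcal/mol; toluene lowers it by 1.2 kcal/mol. With SMD, acetonitrile lowers the barrier by 1.6 kcal/mol; toluene lowers it by 0.6 kcal/mol. For acetonitrile SMD leaves the barrier 0.7 kcal/mol above the conductor-like model's, the larger of the two gaps between the models. Charges are IAO charges. The labelled atoms are the ring carbons C1, C3, C8, C9, C11 and C12, the ether oxygen O5 and the allyl carbons C4, C10 and C7; at them C11-C7 forms, O5-C4 breaks, C3-O5, C4-C10, C8-C1 and C9-C12 rise to double bonds, and C10-C7, C11-C3, C11-C8, C3-C9 and C1-C12 drop to single bonds. Signs aside, the labelled atoms bear 0.21 e more charge at the transition state than at the reactant end of the path. Take 100 steps computed alike whose labelled atoms bear over 0.10 e more charge, signs aside, at the transition state: acetonitrile in the conductor-like model lowers the barrier in 64 of them, leaves it about the same in 20 and raises it in 16; this step is among the 64 with the lower barrier; in SMD acetonitrile lowers this step's barrier.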